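The bonds at stake stand in `FC(F)(F)[C:3]1=[C:9](C(F)(F)F)[C@@:7]2(c3cccc(Cl)c3)O[C@@H:4]1[CH:6]=[CH:5]2>>FC(F)(F)[c:3]1[c:9](C(F)(F)F)[c:7](-c2cccc(Cl)c2)o[cH:4]1.[CH:5]#[CH:6]`: C7-C5 and C4-C6 have to break, and no new pair of atoms has to be joined. The reactant, `FC(F)(F)[C:3]1=[C:9](C(F)(F)F)[C@:7]2(c3cccc(Cl)c3)[CH:5]=[CH:6][C@H:4]1O2`, is a bicycle. A six-membered carbon ring runs through C3, C9, C7, C5, C6 and C4, and one oxygen bridges C7 and C4 across it. The drawing gives this skeleton two carbon-carbon double bonds, C9-C3 and C6-C5. As drawn, from left to right, this step is a retro-Diels-Alder loss of an alkyne from a 7-oxanorbornadiene to a furan.

Take the two bridgeheads in turn. C7 carries no hydrogen: it is bonded to the bridging oxygen, to C9, to C5 and to a phenyl ring that bears chlorine in a meta position. C4 is bonded to the same oxygen, to C3 and to C6, and it carries one hydrogen. One breaking bond therefore starts at the carbon with the aryl group, and the other starts at the carbon with the hydrogen. At their other ends, C5 and C6 each carry one hydrogen and nothing else beyond the skeleton. The second double bond is the heavily substituted one: C3 and C9 each carry a trifluoromethyl group. C3 is bonded to C4 and C9 to C7, so each of these groups stands one atom away from a bridgehead.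

The oxygen bridge divides the bicycle into two five-membered rings that share C7, C4 and the oxygen. One of them runs through C5 and C6, and the other runs through C9 and C3. Breaking C7-C5 and C4-C6 opens the ring through C5 and C6, and those two carbons leave as acetylene, `[CH:5]#[CH:6]`, in which C6-C5 rises to a triple bond. The ring through C9 and C3 stays, and it becomes the furan `FC(F)(F)[c:3]1[cH:4]o[c:7](-c2cccc(Cl)c2)[c:9]1C(F)(F)F`. In that ring, C7-C9 rises to a double bond, C3-C4 rises to a double bond, and C9-C3 drops to a single bond. The furan keeps every substituent on its original atom: the aryl group on C7, a trifluoromethyl group on each of C9 and C3, and the hydrogen on C4.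

How far a bond has come means the share that it has made of its change in Wiberg bond order between the path's two ends; energies are electronic, at B3LYP-D3(BJ)/def2-SVP, in the gas phase, counted from the minimum at the reactant end of the path. The step has a barrier of 34.0 kcal/mol and a reaction energy of +6.5 kcal/mol. At the saddle point C7-C5 measures 2.19 Å (bond order 0.36) and C4-C6 measures 2.06 Å (bond order 0.43). There the two breaking bonds have come 59% of their way on the mean; in its class, 90 steps computed alike, the median is 60% and eight of ten lie between 59% and 62%: this step lies at the lower edge of that span, within a point of its end. These steps split at their median reaction energy, +11.2 kcal/mol: the less uphill half has its saddle points at a median of 60%, the other half at 61%: within a point of each other: in this class the two halves do not part; this step is of the less uphill half. Three classes computed alike, in the order of their median reaction energies, each with that median and with the median of how far the bonds have come at its saddle points: 274 steps of the kind a retro-Diels-Alder loss of dinitrogen from a 3,6-dihydropyridazine to a diene: -31.5 kcal/mol, 38%; 36 steps of the kind a transfer of two hydrogens from an amine borane to an imine: -19.1 kcal/mol, 38%; this step's own class, 90 steps: +11.2 kcal/mol, 60%. Eight of ten or more of the steps of this step's class keep within 2 points of its median; allow for as much on a next step of the class.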